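The 3-furyl member: `C=[C:9]1[O:4][C:1](=O)[C@:5]1(C)c1ccoc1>>C=[C:9]=[O:4].C[C:5](c1ccoc1)=[C:1]=O`. The 2-pyridyl member: `C=[C:9]1[O:4][C:1](=O)[C@:5]1(C)c1ccccn1>>C=[C:9]=[O:4].C[C:5](c1ccccn1)=[C:1]=O`.

The two reactions shown share their class: either one, taken from left to right as drawn, is a [2+2] cycloreversion of a 4-alkylidene beta-lactone to two ketenes.

Both members start from the same ring, which runs from C1 through O4, C9 and C5 and closes back on C1. C1 carries the carbonyl oxygen, C9 an exocyclic methylene, and C5 a methyl group. The left-hand side of each reaction is this single lactone; the right-hand side is two separate ketenes. One of them is identical in the two members: ketene itself, made up of the methylene, C9 and O4. The other holds C5, C1 and the carbonyl oxygen of C1 in a cumulated chain, with the methyl group on C5. C5-C9 breaks and C1-O4 breaks, which opens the ring. C5-C1 rises to a double bond, and O4-C9 rises to a double bond. The one group that is changed is the aromatic ring on C5: the 3-furyl group in the 3-furyl member, and the 2-pyridyl group in the 2-pyridyl member, whose ring nitrogen stands next to the carbon bound to C5. On each side of both reactions this group sits directly on C5, an atom whose bonds change: at a ring carbon of the lactone on the left, at a ketene carbon on the right.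

The four reaction energies are electronic energies, computed for the gas phase; the four numbers rest on the structures optimised at B3LYP-D3(BJ)/def2-SVP; right-hand side less left-hand side, taken between the separate, relaxed molecules of the two sides: that is either member's reaction energy; two reaction energies within 1.0 kcal/mol of each other are too close to call; otherwise the more negative one is named as the lower.

Taken at M06-2X/def2-TZVP, the reaction energy is 25.7 kcal/mol in the 3-furyl member's case and 23.6 kcal/mol in the 2-pyridyl member's, so that the 2-pyridyl member lies 2.1 kcal/mol lower.

The 3-furyl member has a reaction energy of 28.4 kcal/mol at ωB97M-V/def2-TZVP, the 2-pyridyl member one of 26.1 kcal/mol; the difference comes to 2.3 kcal/mol, and the lower value belongs to the 2-pyridyl member.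

The difference, the 2-pyridyl member's reaction energy less the 3-furyl member's, is itself a reaction energy: that of a formal exchange, the 2-pyridyl member's reaction run forwards and the 3-furyl member's run backwards.

The shifts from M06-2X/def2-TZVP to ωB97M-V/def2-TZVP are +2.7 kcal/mol (the 3-furyl member) and +2.5 kcal/mol (the 2-pyridyl member): the difference goes from -2.1 kcal/mol to -2.3 kcal/mol, a change of 0.2 kcal/mol.

The count for this class covers 40 pairs built from 41 reactions: a pair's difference changes by a median of 0.3 kcal/mol, against 1.3 kcal/mol for a reaction energy alone, both as sizes; in eight pairs out of ten the change is 0.4 kcal/mol or less; for the 32 pairs that can be ranked at M06-2X/def2-TZVP, the ranking at ωB97M-V/def2-TZVP is the same in 31, reversed in none and too close to call in 1; this pair was itself counted for the class.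

If a pair is a new one of this class, the difference at ωB97M-V/def2-TZVP can be put equal to the one at M06-2X/def2-TZVP, a rule that is off by 0.4 kcal/mol or less eight times out of ten; the lower member stays the lower in 31 of 32 pairs that can be ranked; for a single reaction energy the median shift is 1.3 kcal/mol: at least twice a difference's 0.3 kcal/mol; whether either level is right in itself, these counts do not say.

This pair: a change of 0.2 kcal/mol in the difference, within the 0.4 kcal/mol that covers eight pairs in ten; the 2-pyridyl member stays the lower member, at M06-2X/def2-TZVP and at ωB97M-V/def2-TZVP.

How often such an estimate holds was counted on some computed cases of the class; for further cases it may hold less often.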